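Step to work through: `O(c1c2CC[C@H](c2ccc1)NC[C:7]#[CH:4])CCc1cc(ccc1)Cl.O(C)c1ccc([N:9]=[N+:2]=[N-:1])cc1>>c1cc(OC)ccc1-[n:9]1[cH:4][c:7]([n:1][n:2]1)CN[C@@H]1CCc2c(cccc12)OCCc1cc(Cl)ccc1`.

Bonds to make: C4-N9 and C7-N1. The drawing shows no bond breaking outright. C4-C7 is a triple bond in the substrate and a ring bond in the product; N9-N2 and N2-N1 are the two double bonds of the azide chain in the reactant and ring bonds in the product. The reaction is a cycloaddition of an azide to a terminal alkyne that gives the 1,4-triazole.

What is attached to the reacting atoms? C4 is the terminal alkyne carbon and carries only its hydrogen. C7 carries a methylene group, and that methylene is bonded to a secondary amine nitrogen. The amine nitrogen is joined to the stereocentre of a five-membered carbocycle fused to a benzene ring. That benzene ring also bears an ether oxygen, with a two-carbon chain out to a chlorophenyl ring, chlorine meta to the chain. On the azide, N9 carries a benzene ring with a methoxy group para to N9. N2 is the central nitrogen, with the formal plus charge. N1 is the terminal nitrogen, with the formal minus charge and no substituent. In the product, the anisyl group is on N9, the methylene group is on C7, and C4 keeps its hydrogen. The source of both energies and geometries is OrbMol v2, which is a neural network potential. The potential was trained to match ωB97M-V with def2-TZVPD. Energies and geometries both include a correction from a small network taught on like steps at the potential's target DFT level.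

Are the two new contacts equally long at the saddle point? C7-N1 at the saddle point, 2.17 Å, is longer than C4-N9, 2.12 Å. Set beside those, the new ring shows C4-N9 measuring 1.35 Å in the path's last minimum and a C7-N1 distance of 1.36 Å at the path's product end.

Distances alone leave the electronic side open. GFN2-xTB gave charges and Wiberg bond orders. How much bond do the two new contacts carry at the saddle point? The computation yields a C4-N9 bond order of 0.25 at the transition state and a C7-N1 bond order of 0.26. And the bonds of the alkyne and the azide chain? Here the optimised structure has a C4-C7 bond order of 2.58, an N9-N2 bond order of 1.43 and an N2-N1 bond order of 2.08.

Which partner gives electrons? The substrate has given up electron density at the saddle point, and the anisyl azide has taken up electron density at the transition state.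

Now the energies: how high is the step, and where does it finish? The measure is gas-phase electronic energy, from the separated molecules. This step has an 18.6 kcal/mol barrier. For the two sides of the drawing, the calculation puts an energy change of -72.9 kcal/mol, between the separated, relaxed molecules of both sides. A single initial conformer underlies the barrier.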